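Question: for the ring closure of `[H]\[N:7]=[N:6]/[C:9](N)=[C:4](N)\[CH:2]=[N:5]/[H]` to `N[C@@:4]12[NH:5][C@@H:2]1[N:6]([NH-:7])[C:9]2=[NH2+]`, how high is the barrier, how long are the two forming bonds at the saddle point, and where on the path does that saddle point lie?

The forecaster thought at once of what the product would cost. The drawn structures give the frame. In the open chain the imine nitrogen N5 is double-bonded to C2, C2 is joined to C4, C4 is double-bonded to C9, and C9 carries the diazene unit through N6, with N7 beyond it. An amino group stands on C4 and another on C9. In the product N5, C2 and C4 make a three-membered ring, and C2, C4, C9 and N6 make a four-membered ring that shares an edge with it. N7 is drawn with a negative formal charge, and the exocyclic nitrogen on C9 with a positive one. Two bonds form: C4-N5 closes the small ring, and C2-N6 closes the other.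

The forecaster reasoned that a product with separated charges and two small fused rings should lie high above the open chain. From that it expected a transition state close to the product, so that both forming distances should already be short there. The forecaster argued that the closure would give up the delocalised system of the chain, and that the two amino groups would add to the cost of giving it up. It reasoned further that nothing in the chain would ease either closure, and it guessed a very high barrier. Between the two bonds, the forecaster expected C2-N6 to be the shorter at the saddle point, and it thought that the three-ring bond would still be the longer one.

Now the calculation, geometry first. The optimised saddle point has a single imaginary frequency of 297i cm-1. The bond of the three-membered ring comes out with C4-N5 measuring 1.97 Å at the transition state, to be set beside C4-N5 measuring 1.49 Å at the product end of the path. The blind forecast of 1.95 Å for C4-N5 at the transition state was 0.02 Å too short, which counts as a hit. The bond of the four-membered ring is found as C2-N6 measuring 1.56 Å, and the same bond ends as C2-N6 measuring 1.50 Å at the product end of the path. For this second distance, the blind forecast of 1.72 Å for C2-N6 at the transition state was 0.16 Å too long.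

The next question is how far each bond has come, and one convention is needed for it: bond orders are Wiberg bond orders in the IAO basis and charges are IAO charges, at B3LYP-D3(BJ)/def2-SVP. By that count C4-N5 has made 51% of its change in bond order at the transition state, while C2-N6 has made 91% of its change in bond order. In the calculation the two forming bonds have made 71% of their change in bond order on average. On the place of the saddle point along the path, the blind forecast that the transition state would be late holds: the transition state is late.

Last comes the energy. Throughout, barriers are counted from the minimum at the reactant end of the path; unless something else is named they are given in electronic energy, in the gas phase, at M06-2X/def2-TZVP//B3LYP-D3(BJ)/def2-SVP. Between the two minima the calculation finds a 52.9 kcal/mol reaction energy in electronic energy between the minima at the two ends of the path at M06-2X/def2-TZVP//B3LYP-D3(BJ)/def2-SVP in the gas phase. The climb to the saddle point is a barrier in electronic energy above the minimum at the reactant end of the path at M06-2X/def2-TZVP//B3LYP-D3(BJ)/def2-SVP in the gas phase that comes to 65.7 kcal/mol. Against that value, the blind forecast of 55.0 kcal/mol for the barrier in electronic energy above the minimum at the reactant end of the path at M06-2X/def2-TZVP//B3LYP-D3(BJ)/def2-SVP in the gas phase was 10.7 kcal/mol too low.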